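The question: how high is the barrier of the step below at each of four levels of theory, and what does each change of level do to it?

In `CO[C:1]1=[C:8](OC)[C@H:6](C2CC2)[C:3]1=O>>CO[C:1](/[C:8](OC)=[CH:6]/C1CC1)=[C:3]=O`, the four-membered ring on the left holds C1, C8, C6 and C3. C1 and C8 each carry a methoxy group and share the ring double bond. C6 carries a hydrogen and a cyclopropyl group and is bonded to C8 and to C3. C3 is the carbonyl carbon, and its other ring neighbour is C1. On the right the four-membered ring is gone, while both methoxy groups and the cyclopropyl group stay on the carbons that carried them. As drawn, C3-C6 breaks. C3-C1 rises to a double bond, and C3 then has two double bonds, one to oxygen and one to C1. C8-C6 rises to a double bond, and C1-C8 drops to a single bond.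

The step drawn here, read from left to right, is an electrocyclic ring opening of a cyclobutenone to a vinylketene.

The saddle point and the minima on both sides were optimised at B3LYP-D3(BJ)/def2-SVP, and each other level is a single point on those geometries. What does going from the geometry's own level to each of the others do to the barrier? How high is the barrier at each level? And what is the energy between reactant and product at each? Unless the sentence names something else, read every energy as electronic energy at B3LYP-D3(BJ)/def2-SVP in the gas phase and every barrier as measured from the reactant at its lowest located minimum.

The shifts come ahead of the barriers themselves. Going by the names of the levels, set against B3LYP-D3(BJ)/def2-SVP, B3LYP/6-31G(d)//B3LYP-D3(BJ)/def2-SVP moves the barrier, counted from the reactant at its lowest located minimum, by 0.4 kcal/mol: the two values count as about the same; both barriers are in electronic energy in the gas phase. Next, set against B3LYP-D3(BJ)/def2-SVP, ωB97X-D/6-311+G(d,p)//B3LYP-D3(BJ)/def2-SVP raises the barrier, counted from the reactant at its lowest located minimum, by 5.2 kcal/mol; both barriers are in electronic energy in the gas phase. Then, with another basis set beside the same method name, set against B3LYP-D3(BJ)/def2-SVP, ωB97X-D/def2-TZVP//B3LYP-D3(BJ)/def2-SVP raises the barrier, counted from the reactant at its lowest located minimum, by 4.7 kcal/mol; both barriers are in electronic energy in the gas phase.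

Now the barriers themselves, in the same order, starting from the geometry's own level. The step carries a 26.2 kcal/mol barrier at B3LYP-D3(BJ)/def2-SVP in the gas phase, in electronic energy, above the reactant at its lowest located minimum. Beside it stands a 25.8 kcal/mol barrier at B3LYP/6-31G(d)//B3LYP-D3(BJ)/def2-SVP in the gas phase, in electronic energy, above the reactant at its lowest located minimum. The next value is a 31.4 kcal/mol barrier at ωB97X-D/6-311+G(d,p)//B3LYP-D3(BJ)/def2-SVP in the gas phase, in electronic energy, above the reactant at its lowest located minimum. The fourth is a 30.9 kcal/mol barrier at ωB97X-D/def2-TZVP//B3LYP-D3(BJ)/def2-SVP in the gas phase, in electronic energy, above the reactant at its lowest located minimum.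

The two ends of the step take the same order of levels. The passage from the four-membered ring to the ketene comes with a 14.9 kcal/mol reaction energy at B3LYP-D3(BJ)/def2-SVP in the gas phase, in electronic energy, between the reactant and the product, each at its lowest located minimum. Beside it stands a 15.0 kcal/mol reaction energy at B3LYP/6-31G(d)//B3LYP-D3(BJ)/def2-SVP in the gas phase, in electronic energy, between the reactant and the product, each at its lowest located minimum. The next value is an 18.4 kcal/mol reaction energy at ωB97X-D/6-311+G(d,p)//B3LYP-D3(BJ)/def2-SVP in the gas phase, in electronic energy, between the reactant and the product, each at its lowest located minimum. The fourth is a 17.9 kcal/mol reaction energy at ωB97X-D/def2-TZVP//B3LYP-D3(BJ)/def2-SVP in the gas phase, in electronic energy, between the reactant and the product, each at its lowest located minimum.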